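`CO[C:8]1=[C:7](C)[CH2:2][S:4](=O)(=O)[CH2:3]1>>CO[C:8]([C:7](C)=[CH2:2])=[CH2:3].O=[S:4]=O`

`COC[C:8]1=[C:7](C)[CH2:2][S:4](=O)(=O)[CH2:3]1>>COC[C:8]([C:7](C)=[CH2:2])=[CH2:3].O=[S:4]=O`

As drawn, from left to right, either reaction is a cheletropic loss of sulfur dioxide from a 3-sulfolene to a diene.

One change separates the two structures: the group on C8. The methoxy member carries a methoxy group there, its oxygen bonded straight to C8; the methoxymethyl member carries a methoxymethyl group, with a methylene carbon between C8 and that oxygen. Everything else in the drawings is the same, so one description covers both.

Each reactant is a five-membered ring of four carbons and one sulfur, and the sulfur bears two doubly bonded oxygens. Going round the ring: S4, C2, C7, C8, C3, then back to S4. C2 and C3 are methylene carbons, C7 bears a methyl group, and C7-C8 is the ring double bond.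

Two bonds break: C2-S4 breaks and C3-S4 breaks. No bond forms between atoms that start apart. Along the carbon chain, C2-C7 rises to a double bond, C8-C3 rises to a double bond, and C7-C8 drops to a single bond. The varied group stays bonded to C8, which keeps its three neighbours; C8 is next to C3, one end of a breaking bond.

Each reaction gives two products: a diene, with the chain C2, C7, C8, C3, the methyl group on C7 and the varied group on C8; and sulfur dioxide, which holds S4 and its two oxygens.

The barriers are told in electronic energy, in the gas phase; a gap is called only where it is larger than 1.0 kcal/mol; the energies at both levels rest on the geometries optimised at B3LYP-D3(BJ)/def2-SVP; either member's barrier starts from the reactant at its lowest located minimum.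

At M06-2X/def2-TZVP, the methoxy member has a barrier of 29.6 kcal/mol and the methoxymethyl member one of 33.8 kcal/mol: the two lie 4.2 kcal/mol apart, and the methoxy member has the lower barrier.

The methoxy member comes to a barrier of 31.4 kcal/mol at ωB97M-V/def2-TZVP, the methoxymethyl member to one of 36.1 kcal/mol; the gap is 4.7 kcal/mol, and the lower barrier is the methoxy member's.

Going from M06-2X/def2-TZVP to ωB97M-V/def2-TZVP, the barrier of the methoxy member moves by +1.8 kcal/mol, that of the methoxymethyl member by +2.3 kcal/mol; the methoxymethyl member's barrier less the methoxy member's makes a gap of +4.2 kcal/mol before the change and of +4.7 kcal/mol after, a move of 0.5 kcal/mol.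

With 397 pairs of 293 reactions of this class counted, barriers move by 2.1 kcal/mol in the median, gaps by 0.2 kcal/mol, each taken without its sign; in eight of ten pairs the gap moves by 0.4 kcal/mol at most; of the 240 pairs whose gap is called at M06-2X/def2-TZVP, the order is kept at ωB97M-V/def2-TZVP by 227, turned round by none and too close to call for 13; the count holds this pair too.

When a further pair of the class is taken up, the gap at M06-2X/def2-TZVP stands for the gap at ωB97M-V/def2-TZVP, give or take 0.4 kcal/mol in eight cases of ten; a single barrier is another matter: its median move, 2.1 kcal/mol, is at least twice the gap's, 0.2 kcal/mol; these numbers leave aside how near either level comes to the truth.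

For this pair the gap's move is 0.5 kcal/mol: beyond the 0.4 kcal/mol of eight in ten; the order of the two holds, with the methoxy member the lower at M06-2X/def2-TZVP as at ωB97M-V/def2-TZVP.

How often such an estimate holds was counted on some computed cases of the class; for further cases it may hold less often.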